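The drawn structures come first: `[CH:6](=[CH:3]\C(/C(CC(=O)OC(C)(C)C)=C(O)/C=C/c1ccccc1)=O)/c1ccccc1.[CH:2]1[CH:7]=[CH:1]C[CH:5]=1>>c1ccc([C@H:6]2[C@H:5]3C[C@H:1]([CH:7]=[CH:2]3)[C@@H:3]2C(/C(CC(=O)OC(C)(C)C)=C(O)/C=C/c2ccccc2)=O)cc1`. In the substrate, C3 and C6 are joined by a double bond, with a ketone carbonyl on C3 and a phenyl group on C6. The ketone carbon is bonded on its other side to an enol double bond. The enol carbon next to the ketone carries a methylene group with a tert-butyl ester, and the other enol carbon bears the hydroxyl group and a styryl group. In the cyclopentadiene, C5-C2 and C7-C1 are double bonds joined by the single bond C2-C7, and a methylene carbon closes the five-membered ring between C1 and C5. In the product, C6-C5 and C3-C1 are new bonds. C3-C6, C5-C2 and C7-C1 each drop to a single bond, and C2-C7 becomes double.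

This is a Diels-Alder reaction.

What would these structures say about the two new bonds? The forecaster was given the structures, the changing bonds, the method and what was asked, but no number. The forecaster reasoned that the ketone on C3 would activate C3-C6. It thought that the enol hydroxyl group would make that ketone a mildly acid-activated acceptor. The forecaster argued that this would drain electron density from C6. C6 was thought to have the largest acceptor orbital coefficient. C6-C5 should therefore be shorter than C3-C1 at the saddle. The phenyl group on C6 was thought to work against this in part. The forecaster expected the difference between the two lengths to stay moderate.

How high should the barrier be? The forecaster reasoned that the phenyl conjugation lost at C6 would raise it. It thought that attraction between the associated partners would raise it as well. The forecaster expected the activated ketone to offset part of these costs. The forecaster judged that weighing these effects would give one figure.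

Now the energies. Both geometries and energies were computed with OrbMol v2, which is a neural network potential. The potential approximates ωB97M-V with def2-TZVPD. Geometries and energies both carry a correction from a small network trained on related steps at the potential's target DFT level. Counting starts at the complex of the two partners, with gas-phase electronic energy.

The calculation arrives at an 18.9 kcal/mol barrier. The blind guess of 17.0 kcal/mol for the barrier turned out 1.9 kcal/mol too low. The barrier is counted from one arrangement and conformer of the partners, and a lower one is not ruled out.

And the other side of the step? The product stands at an energy change of -19.4 kcal/mol between the path's two minima.

How far have the changing bonds come at the saddle point? Charges and Wiberg bond orders come from GFN2-xTB. The two new bonds appear as C6-C5 with a bond order of 0.37 at the transition state and C3-C1 with a bond order of 0.26. The reacting double bonds appear as C3-C6 with a bond order of 1.41, C5-C2 with a bond order of 1.43 and C7-C1 with a bond order of 1.49. The single bond of the cyclopentadiene appears as C2-C7 with a bond order of 1.40.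

What remains is the lengths of the new bonds. The optimised product has a C6-C5 distance of 1.57 Å at the end of the path and C3-C1 measuring 1.57 Å at the path's product end.

The computed saddle point shows C6-C5 measuring 2.10 Å at the saddle point. The guess of 2.10 Å for C6-C5 turned out right to the printed digit.

For the other new bond, the same structure has a C3-C1 separation of 2.31 Å at the saddle. The forecast of 2.45 Å for C3-C1 proved 0.14 Å too long. The carbonyl group on the alkene lies under the diene (endo), and the other approach is not told here.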